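Student: What happens in this step, and how far apart do its two computed barriers lie?

Tutor: Let us start from the groups at the reacting atoms in the drawing, `O=[N+]([O-])c1ccc([C:8]#[N+:9][CH2-:5])cc1.C[N:4]=[CH2:1]>>C[N:4]1[CH2:5][N:9]=[C:8](c2ccc([N+](=O)[O-])cc2)[CH2:1]1`. As drawn, from left to right, this step is a 1,3-dipolar cycloaddition of a nitrile ylide to an imine. In the first molecule, `O=[N+]([O-])c1ccc([C:8]#[N+:9][CH2-:5])cc1`, C8 carries a para-nitrophenyl ring and is joined by a triple bond to N9. N9 bears a formal positive charge and is singly bonded to C5, a methylene end with a formal negative charge. The open ends of this three-atom chain are C8 and C5. In the partner, `C[N:4]=[CH2:1]`, C1 is a methylene end with two hydrogens, double-bonded to N4, and N4 carries a methyl group.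

Two bonds form between the molecules. C8-C1 joins the ring-bearing carbon of the ylide to the methylene carbon of the imine, and C5-N4 joins the methylene end of the ylide to the imine nitrogen. C1-N4 drops to a single bond. The triple bond of the ylide is drawn as a double bond in the product, and the formal charges on N9 and C5 are gone. The product, `C[N:4]1[CH2:5][N:9]=[C:8](c2ccc([N+](=O)[O-])cc2)[CH2:1]1`, has a new five-membered ring of C1, C8, N9, C5 and N4. In it, N4 carries its methyl group between C1 and C5, and C8 bears the para-nitrophenyl ring and the double bond to N9.

Geometries from B3LYP-D3(BJ)/def2-SVP; on them electronic energies in the gas phase, barriers from the separated molecules. This step's barrier reads 3.0 kcal/mol at B3LYP-D3(BJ)/def2-SVP and 4.6 kcal/mol at B3LYP-D3(BJ)/def2-TZVP, a move by +1.6 kcal/mol. Among the 30 steps of its class computed alike the median move is +1.7 kcal/mol; between +1.3 kcal/mol and +2.7 kcal/mol lie eight of ten: this step lies inside that span. Take the barrier at B3LYP-D3(BJ)/def2-SVP of a next step computed alike and add the median of its class; the barrier at B3LYP-D3(BJ)/def2-TZVP should lie within 1.0 kcal/mol of that: eight of ten or more of the counted steps lay inside. With nothing added this step's barriers at B3LYP-D3(BJ)/def2-SVP and at B3LYP-D3(BJ)/def2-TZVP lie 1.6 kcal/mol apart; with the median added the sum reads 4.7 kcal/mol and misses by 0.1 kcal/mol: within the allowance. This step is itself among the 30 steps counted.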